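The chloro member: `C[C@H:8]1[C:5](=O)[CH:4]=[C:7]1Cl>>C/[CH:8]=[C:7](\Cl)[CH:4]=[C:5]=O`. The 3-pyridyl member: `C[C@@H:8]1[C:5](=O)[CH:4]=[C:7]1c1cccnc1>>C/[CH:8]=[C:7](\c1cccnc1)[CH:4]=[C:5]=O`. Read from left to right, both reactions drawn here are of one class: each is an electrocyclic ring opening of a cyclobutenone to a vinylketene.

The single change between the two structures is the group on C7: a chlorine atom in the chloro member, and in the 3-pyridyl member a six-membered ring with one nitrogen, bonded to C7 through a ring carbon. Each reactant is a four-membered ring of C4, C5, C7 and C8. C5 is the carbonyl carbon, C4 bears one hydrogen and is double-bonded to C7, and C8 bears one hydrogen and the methyl group. In both reactions the ring bond C5-C8 breaks, no new bond forms, and the ring opens to a chain. Along this chain, C5-C4 rises to a double bond, C7-C8 rises to a double bond, and C4-C7 drops to a single bond. The changed group stands on neither end of the breaking bond: its carbon C7 is bonded directly to C8, one end of that bond, and lies two bonds from C5, the other end. In each product, C5 is the ketene carbon, bonded to the oxygen and to C4, at one end of the chain. C8 with its methyl group lies at the other end, and the changed group remains on C7.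

A gap is called only where it is larger than 1.0 kcal/mol; the two barriers have one kind of zero: the reactant at its lowest located minimum; electronic energy and the gas phase hold for every barrier here; one set of geometries, from B3LYP-D3(BJ)/def2-SVP, serves both levels. At B3LYP/def2-SVP one finds a barrier of 23.0 kcal/mol for the chloro member and of 25.6 kcal/mol for the 3-pyridyl member; the chloro member's is the lower by 2.6 kcal/mol. The barriers at B3LYP-D3(BJ)/def2-SVP are 22.8 kcal/mol for the chloro member and 25.0 kcal/mol for the 3-pyridyl member; the gap is 2.2 kcal/mol, and the lower barrier is the chloro member's. The barriers move by -0.2 kcal/mol for the chloro member and by -0.6 kcal/mol for the 3-pyridyl member between B3LYP/def2-SVP and B3LYP-D3(BJ)/def2-SVP; with its sign, as the 3-pyridyl member's barrier less the chloro member's, the gap reads +2.6 kcal/mol and then +2.2 kcal/mol: a move of 0.4 kcal/mol. Among 350 counted pairs that 307 reactions of the class form, the sizes of the moves have these medians: 0.6 kcal/mol for a barrier, 0.3 kcal/mol for a gap; for eight of ten gaps the move is 0.7 kcal/mol or less; among the 221 pairs with a called gap at B3LYP/def2-SVP the order is the same at B3LYP-D3(BJ)/def2-SVP for 211, the other way round for none and too close to call for 10; the count holds this pair too. When a further pair of the class is taken up, take the gap at B3LYP/def2-SVP as the estimate of the gap at B3LYP-D3(BJ)/def2-SVP, usually to within 0.7 kcal/mol; against a gap's 0.3 kcal/mol, a barrier's own median move is 0.6 kcal/mol: twice as much or more; these numbers are on the change of level alone, not on how true either level is. For this pair the gap's move is 0.4 kcal/mol: within the 0.7 kcal/mol of eight in ten; and the order stands: the lower barrier is the chloro member's at B3LYP/def2-SVP and at B3LYP-D3(BJ)/def2-SVP.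

How often such an estimate holds was counted on some computed cases of the class; for further cases it may hold less often.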